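Which bonds have to be made and broken in `CCC(=O)[N-:5][N+:3](C)=[CH2:8].C1CC1[C:6]#[CH:7]>>CCC(=O)[N:5]1[N:3](C)[CH2:8][C:6](C2CC2)=[CH:7]1`, and what does each molecule turn into?

As drawn, from left to right, this step is a 1,3-dipolar cycloaddition of an azomethine imine to an alkyne. C8-C6 and N5-C7 are the two bonds to make, and both are new on the product side. The drawing shows no pair of atoms parted outright; what goes is one bond from each of two multiple bonds. C8-N3 drops to a single bond, and C6-C7 drops to a double bond.

The azomethine imine is an open chain that is neutral overall and has two formal charges. N3 is positive and carries a methyl group, N5 is negative and carries the propanoyl group, and C8 is a methylene end. In the alkyne, C6 carries a cyclopropyl group and C7 is the terminal carbon, with one hydrogen.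

The product is a single neutral molecule with a five-membered ring of two nitrogens and three carbons, and it has no formal charges. In that ring the methylene carbon C8 stands between N3 and C6. The double bond C6-C7 joins the carbon bearing the cyclopropyl group to the carbon bearing hydrogen, and that second carbon is bonded to N5, which is now an amide nitrogen.

All energies are electronic energies in the gas phase; the geometries come from B3LYP-D3(BJ)/def2-SVP and stay the same at both levels; by reaction energy is meant the difference between the separate, relaxed molecules of the two sides. This step's reaction energy is -56.3 kcal/mol at B3LYP/def2-SVP and -64.0 kcal/mol at B3LYP-D3(BJ)/def2-SVP: a shift of -7.7 kcal/mol. Over 137 counted steps of this class, the shift has a median of -7.9 kcal/mol, eight of ten from -9.4 kcal/mol to -6.8 kcal/mol; this step, one of those counted, lies inside that span. Given a further step of the class, the estimate of the reaction energy at B3LYP-D3(BJ)/def2-SVP is the value at B3LYP/def2-SVP less 7.9 kcal/mol, give or take 1.5 kcal/mol (how far that span reaches from its median); the margin tells how well the one level can stand in for the other in this class, not how accurate either is. For this step the rule yields -56.3 kcal/mol less 7.9 kcal/mol, that is -64.2 kcal/mol, against -64.0 kcal/mol at B3LYP-D3(BJ)/def2-SVP; the difference, 0.2 kcal/mol, is inside the margin.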